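In `Cl[C:6]#[CH:1].C[BH:7]C>>C[B:7](C)[C:6](Cl)=[CH2:1]`, a chlorine atom sits on C6 of the alkyne, and C1, the other end of the triple bond, carries a single hydrogen. The borane has two methyl groups and the hydrogen H7 on boron B7. The step drawn here, read from left to right, is a hydroboration of an alkyne by a free monomeric borane, boron and hydrogen adding to one side over four centres. Two bonds form and one breaks: C6-B7 forms at the carbon that bears chlorine, C1-H7 forms at the other alkyne carbon, and B7-H7 breaks. C6-C1, triple in the alkyne, is drawn double in the product. What is new in the product `[CH2:1]=[C:6](Cl)[B:7](C)C` is a methylene end at C1 and, at C6, chlorine and boron on one carbon. Both barriers are electronic energies in the gas phase, counted from the separated molecules, on geometries from B3LYP-D3(BJ)/def2-SVP. This step's barrier is 4.2 kcal/mol at M06-2X/def2-TZVP and 3.9 kcal/mol at ωB97M-V/def2-TZVP: it moves by -0.3 kcal/mol. For that change the class's median is -0.5 kcal/mol over 67 steps computed alike; eight of ten lie between -1.3 kcal/mol and -0.2 kcal/mol; this step lies inside that span. The class's median move is small, -0.5 kcal/mol, so it is the allowance that counts; for a next step computed alike expect the barrier at ωB97M-V/def2-TZVP within 0.8 kcal/mol of its barrier at M06-2X/def2-TZVP plus the class's median: the sum lay that near in eight of ten or more of the steps counted. Taken as it is, this step's barrier at M06-2X/def2-TZVP misses the one at ωB97M-V/def2-TZVP by 0.3 kcal/mol; the sum with the median, 3.7 kcal/mol, is 0.2 kcal/mol off, within the allowance. This step is one of the 67 steps counted.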